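Notes to self, starting from the drawing: `COC(=O)c1ccc([C:7]#[N+:6][N-:8][C:5](C)=[O:3])cc1>>COC(=O)c1ccc(-[c:7]2[n:6][n:8][c:5](C)[o:3]2)cc1`.

As drawn, from left to right, this step is a ring closure of an N-acyl nitrile imine to a 1,3,4-oxadiazole.

Begin with what sits on and next to the reacting atoms. C7 carries the benzene ring directly, and that ring has a methyl ester at the opposite ring position. The ester group stands on none of the reacting atoms, and none of its bonds change. C7 has a triple bond to N6, which carries a formal plus charge. N6 is joined to N8, which carries a formal minus charge, so the two charges sit on neighbouring nitrogens and the molecule as a whole is neutral. N8 bears no hydrogen and is bonded to C5, the carbonyl carbon of an acyl group. C5 carries a methyl group and has a double bond to O3.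

The reacting atoms run in a chain: C7, N6, N8, C5, O3. The ends of that chain are C7 and O3. One bond forms, C7-O3, and it closes the ring. No bond breaks as drawn. C5-O3 drops to a single bond. N8-C5 rises to a double bond. C7-N6, a triple bond in the reactant, drops to a double bond.

What is new in the product is a five-membered ring of two carbons, two nitrogens and one oxygen, with no formal charges left. In that ring, C7 bears the benzene ring, C5 bears the methyl group, and O3 links the two carbons.

Both barriers count from the reactant at its lowest located minimum, at B3LYP-D3(BJ)/def2-SVP, with geometries and harmonic frequencies of that level, as an ideal gas at 298.15 K and 1 atm; in this class one molecule passes through the saddle point. The Gibbs free energy of activation is the electronic barrier plus the changes in zero-point energy and thermal enthalpy, plus the entropy term, which is minus the temperature times the change in entropy. The barrier goes from 6.0 kcal/mol in electronic energy to 6.9 kcal/mol in free energy: by +0.9 kcal/mol. The entropy term alone comes to +1.8 kcal/mol: a single molecule keeps its translation and nearly all its rotation on the way to the saddle point. Over 97 counted reactions of the class: a median of +0.8 kcal/mol, +0.4 kcal/mol to +1.4 kcal/mol for four in five; here it lies inside that range. Adding 0.8 kcal/mol to the electronic barrier of each of these reactions gave the one in free energy to within 0.6 kcal/mol in at least four cases in five: the margin to keep. 6.0 kcal/mol plus 0.8 kcal/mol makes 6.8 kcal/mol; computed: 6.9 kcal/mol; the gap, 0.1 kcal/mol, lies inside the margin.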